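In `[cH:9]1[cH:7][n:3][n:5][cH:10][n:2]1.C[Se][CH:11]=[CH2:8]>>C[Se][C@H:11]1[C@H:7]2[CH:9]=[N:2][C@H:10]([N:5]=[N:3]2)[CH2:8]1`, which bonds are made, which are broken, and how high is the barrier?

Let us take the bonds in turn. Two bonds form, C7-C11 and C10-C8, and both of them join the triazine to the methyl vinyl selenide. No bond breaks outright in this step, and every other change at these atoms is a change of bond order. To see those changes, walk round the triazine ring as drawn: C9, C7, N3, N5, C10, N2 and back to C9. That is a ring of six atoms, three of them nitrogen. C7 and C10 are the two carbons that receive the new bonds, and two routes link them through the ring: one runs over N3 and N5, the other over C9 and N2.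

Along the route over the adjacent nitrogens, C7-N3 and N5-C10 drop to single bonds, and N3-N5 rises to a double bond. Along the other route, C9-C7 and C10-N2 drop to single bonds, and C9-N2 rises to a double bond. In the selenide, C11-C8 drops to a single bond. C11 is the carbon that bears the selenium atom, and it bonds to C7; C8 is the methylene end, and it bonds to C10. The methyl group stays on selenium, and selenium stays on C11.

Now look at the right-hand side of the arrow. C7 and C10 are bridgeheads there, linked by three bridges of two atoms each: N3 and N5, C9 and N2, C11 and C8. Each of the three rings of this bicycle has six atoms. All the atoms of both partners are still present, the nitrogen pair included: nothing leaves in this step, and no atom bears a formal charge on either side of the arrow. With the bonds counted, what remains is the height of the barrier on the way to the bicycle.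

Each number in a solvent rests on single points at the gas-phase geometries, in electronic energy at B3LYP-D3(BJ)/def2-SVP, and is set against the gas phase; the barrier is counted from the complex of the two partners; up to 0.5 kcal/mol counts as about the same. In the calculation this step has a barrier of 23.9 kcal/mol in the gas phase. In the conductor-like model acetonitrile lowers the barrier by 1.0 kcal/mol and toluene lowers it by 0.6 kcal/mol. In SMD acetonitrile lowers the barrier by 0.7 kcal/mol and toluene raises it by 0.3 kcal/mol: the second counts as about the same as in the gas phase. For toluene SMD leaves the barrier 0.9 kcal/mol above the conductor-like model's, the larger of the two gaps between the models. Charges are IAO charges. The labelled atoms are the ring atoms of the triazine, C7, C9, C10, N2, N3 and N5, and the two alkene carbons of the selenide, C11 and C8; at them C7-C11 and C10-C8 form, C7-N3, N5-C10, C9-C7, C10-N2 and C11-C8 drop to single bonds, and N3-N5 and C9-N2 rise to double bonds. At the transition state the labelled atoms bear about as much charge, signs aside, as at the reactant end of the path. Of every 100 steps computed alike whose labelled atoms bear about as much charge, signs aside, at the transition state, acetonitrile in the conductor-like model lowers the barrier in 51, leaves it about the same in 33 and raises it in 16: this step is one of the 51 with the lower barrier; in SMD acetonitrile lowers this step's barrier.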